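The reaction as drawn, `CC[C:9](=[O:5])/[C:7](C=O)=[C:1](/C)[O:3][SiH:4](C)C>>CC/[C:9]([O:5][SiH:4](C)C)=[C:7](\C=O)[C:1](C)=[O:3]`, carries an ethyl group on C9, a formyl group on C7 and a methyl group on C1, and O3 bears the silicon atom Si4, which holds one hydrogen and two methyl groups.

As drawn, from left to right, this step is a 1,5-shift of a silyl group between the two oxygens of a silyl enol ether of a 1,3-dicarbonyl compound.

In the reactant, C9 is a ketone carbon, double-bonded to O5 and joined by a single bond to C7. C7 is double-bonded to C1, and C1 holds O3 by a single bond. Read along the chain, the atoms run O5, C9, C7, C1, O3, with three carbons between the two oxygens. C7 is the middle carbon of that chain: it bears the formyl group and no hydrogen. O3 is bonded to two atoms, C1 and Si4, whereas O5 is bonded to C9 alone.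

Six bonds change. O3-Si4 breaks and O5-Si4 forms; these two are the only bonds made or lost outright, and both are bonds to Si4. The other four change order: C9-C7 rises to a double bond, C1-O3 rises to a double bond, O5-C9 drops to a single bond and C7-C1 drops to a single bond. The hydrogen and the two methyl groups stay on silicon, and the ethyl, formyl and methyl groups stay on their carbons. The carbon-oxygen double bond of the formyl group is untouched, and no atom enters or leaves. New in the product are the silicon on O5 and the double bond between C9 and C7, while C1 is now a ketone carbon bearing the methyl group.

The geometries come from B3LYP-D3(BJ)/def2-SVP; the barriers, electronic energies in the gas phase, count from the reactant at its lowest located minimum. At B3LYP/def2-SVP this step's barrier is 5.3 kcal/mol, at B3LYP-D3(BJ)/def2-SVP 5.3 kcal/mol: a move by 0.0 kcal/mol. The 49 steps of its class computed alike show -0.3 kcal/mol in the median for that change, eight of ten between -0.8 kcal/mol and +0.5 kcal/mol: this step lies inside that span. Between B3LYP/def2-SVP and B3LYP-D3(BJ)/def2-SVP the class's median move is small, -0.3 kcal/mol: on a next step of this class computed alike it is the allowance that counts: 0.8 kcal/mol around the barrier at B3LYP/def2-SVP with the median added, as in eight of ten or more of these steps. Tried on this step: 5.0 kcal/mol expected, 5.3 kcal/mol found at B3LYP-D3(BJ)/def2-SVP: off by 0.3 kcal/mol, inside the allowance.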